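How far have the two new bonds come when the two molecules reach their transition state? The reaction as drawn is `CCC[C:9]#[N+:2][CH2-:6].COC(=O)[C:5]#[N:4]>>CCC[C:9]1=[N:2][CH2:6][N:4]=[C:5]1C(=O)OC`. The step drawn here, read from left to right, is a 1,3-dipolar cycloaddition of a nitrile ylide to a cyano group. Partner A is `[CH2-:6][N+:2]#[C:9]CCC`, which bears N2, C6 and C9, and partner B is `COC(=O)[C:5]#[N:4]`, which bears N4 and C5. Two bonds form, C9-C5 and C6-N4. The drawn product holds a five-membered ring. In partner A, a propyl chain stands on C9, the formal positive charge on N2 and the formal negative charge on the methylene end C6. In partner B, the ester group stands on C5. C5-N4 is drawn as a triple bond in partner B and as a double bond in the product, and C9-N2 of partner A likewise goes from triple to double. How far apart do the reacting atoms stand at the saddle point, and how much bonding has developed between them?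

The calculation locates a saddle point with a single imaginary frequency of 265i cm-1 and lengths of 2.24 Å for C9-C5 and 2.44 Å for C6-N4 at the transition state. The optimised product has a C9-C5 distance of 1.50 Å at the product end of the path and a C6-N4 distance of 1.45 Å. The charges are IAO charges and the bond orders are of Wiberg's kind, in the IAO basis, at B3LYP-D3(BJ)/def2-SVP. C9-C5 stands at 24% of its change in bond order at the transition state, and C6-N4 stands at 20% of its change in bond order. At the transition state, C9-C5 and C6-N4 are about equally far along, with a synchronicity of 0.92 at the transition state. Inside the partners, the saddle point has a bond order of 2.60 for C5-N4 at the transition state and a bond order of 1.51 for C6-N2. The path has a single stage, and this is an early transition state.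

Which pairing of frontier orbitals has the narrower gap? The gap from the HOMO of partner A to the LUMO of partner B at B3LYP-D3(BJ)/def2-SVP, 3.2 eV, is smaller than the gap from the HOMO of partner B to the LUMO of partner A at B3LYP-D3(BJ)/def2-SVP, 8.8 eV. What happens to the charges at the two ends of the forming C6-N4 bond? The path starts with C6 with a charge of -0.28 e at the reactant end of the path and N4 with a charge of -0.19 e. The saddle point has C6 with a charge of -0.17 e at the transition state and N4 with a charge of -0.27 e.

What does it cost to bend each partner into shape, and how high is the climb? Energies are given in electronic energy at ωB97M-V/def2-TZVP//B3LYP-D3(BJ)/def2-SVP in the gas phase and a barrier is counted from the complex of the two partners, unless something else is named. The electronic distortion energy of partner B at B3LYP-D3(BJ)/def2-SVP in the gas phase, 5.0 kcal/mol, is smaller than that of partner A, 11.0 kcal/mol. Opposite these costs stands an electronic interaction energy of -18.6 kcal/mol between the two distorted partners at the transition state at B3LYP-D3(BJ)/def2-SVP in the gas phase. The calculation arrives at a barrier that comes to 7.6 kcal/mol in electronic energy above the complex of the two partners at ωB97M-V/def2-TZVP//B3LYP-D3(BJ)/def2-SVP in the gas phase. Where does the step end? The computed path closes with a -63.7 kcal/mol reaction energy in electronic energy between the minima at the two ends of the path at ωB97M-V/def2-TZVP//B3LYP-D3(BJ)/def2-SVP in the gas phase.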